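How do I read two reactions that share no molecule side by side, from the drawings to what the calculation finds?

Begin with the named atoms, and take this drawing for the first reaction: `C[C-:11]=[N+:8]=[C:3](C)N.C#[CH:14]>>C#[C:14][C:3](C)(N)/[N:8]=[CH:11]/C`. C11 is a carbon with a methyl group on it and a formal negative charge. N8, its neighbour, carries a formal positive charge and has a double bond on each side, one to C11 and one to C3. C3 stands at the other end of that short chain and bears a methyl group and an amino group. The partner is acetylene, a carbon-carbon triple bond with a hydrogen on each end. C14 is one of those two carbons, and H14 is the hydrogen on it.

Now the drawing `N[CH:5]=[CH2:10].[NH2+]=[C-:1][N:9]=[C:7]=O>>N[C:1]1=[N:9][C:7](=O)[CH2:10][CH:5]1N`, the second reaction, and again the named atoms. C5 is a carbon that bears an amino group and one hydrogen, and C10 is the methylene end joined to it by a double bond. In the other molecule C1 carries a formal negative charge. It has a double bond to a nitrogen that bears two hydrogens and a formal positive charge, and a single bond to N9. N9 is joined to C7 by a double bond, and C7 has a second double bond, to oxygen, on its other side.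

With the atoms named, go back to the drawing with acetylene and read it from left to right. C14-H14 breaks. C11-H14 forms, and the hydrogen now stands at the other end of the molecule from where the new carbon-carbon link is made. In the same step C3-C14 forms, and C3-N8 drops to a single bond. Count the neighbours of C3 to check this: on the left it has three, the methyl group, the amino group and N8; on the right it has four, with C14 added. The double bond between N8 and C11 is there on both sides. The triple bond of acetylene is there on both sides too, now at the end of a branch on C3. The formal charges on N8 and C11 have gone.

Read the drawing with the ring in the same way. C5-C1 forms and C10-C7 forms, and these two new bonds close the ring. The ring as drawn has five members: C1, N9, C7, C10 and C5. Nothing in this drawing breaks outright. Four bonds change their order instead: C1-N9 rises to a double bond, C5-C10 drops to a single bond, C7-N9 drops to a single bond, and so does the bond from C1 to the positively charged nitrogen. C7 keeps its oxygen, now a carbonyl group in the ring, and C10 is a methylene group of the ring. The nitrogen that bore the positive charge is an amino group on C1, and C5 keeps its own amino group. Every hydrogen of this drawing stays on the atom that holds it on the left.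

Now compare the two drawings. Each begins with a molecule that bears a formal positive and a formal negative charge, and each ends with a product that bears neither. Each has two bonds that form: in the first reaction a carbon-carbon bond and a carbon-hydrogen bond, in the second reaction two carbon-carbon bonds. Laid side by side, in the first reaction a hydrogen is among the atoms whose bonds form or break, in the second reaction none is; both start from two molecules and end as one; the two are paired because their electronic barriers lie within 5.0 kcal/mol, their heavy atoms within three, they share no molecule and are not of one class. The first drawing ends in an open chain with a carbon-carbon triple bond, the second in a ring with a carbonyl group, and their substituents differ throughout.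

Each barrier is counted from the separated molecules; all stand at ωB97M-V/def2-TZVP on geometries from B3LYP-D3(BJ)/def2-SVP in the gas phase. A frequency calculation at B3LYP-D3(BJ)/def2-SVP gives the zero-point and thermal terms; the temperature is 298.15 K.

From electronic energy to free energy, the first reaction's barrier in kcal/mol reads 7.3 (electronic energy), 6.6 (zero-point energy added), 5.8 (enthalpy), 16.4 (free energy, harmonic, 1 atm), 14.6 (free energy, low modes after Grimme, 1 M).

The barrier of the second reaction, kind by kind, in kcal/mol: 5.8 (electronic energy), 7.2 (with zero-point energy), 6.5 (enthalpy), 18.9 (free energy, harmonic, 1 atm), 17.3 (free energy, low modes after Grimme, 1 M).

From 1 atm to 1 M both free-energy barriers fall by 1.9 kcal/mol at 298.15 K (RT ln 24.46): in each reaction two molecules become one saddle point. The low modes' treatment after Grimme moves the first reaction's barrier by +0.1 and the second's by +0.3 kcal/mol in the last step, apart from the standard state.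

In electronic energy the first reaction's barrier is the higher by 1.5 kcal/mol; in free energy (low modes after Grimme, 1 M) the second reaction's is, by 2.7 kcal/mol: the order has turned round. Step by step, the first reaction's barrier less the second's changes by -2.1 with zero-point energy, by -0.1 on the way to enthalpy, by -1.8 on the way to free energy and by -0.2 kcal/mol in the last step; a plus raises the first reaction's barrier against the second's. No other step moves the gap as far as zero-point energy does; in 57 of every 100 pairs of this kind (a hydrogen at the changing bonds in one reaction alone; both from two molecules to one) chosen as this one is, computed alike, in which one step leads at all, the same step leads. Adding zero-point energy moves the first reaction's barrier by -0.7 and the second reaction's by +1.4 kcal/mol: the first reaction's step is the lower.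

C14-H14, the bond that breaks, sits at one end of the triple bond of acetylene, on the left side of its drawing. As drawn, the first reaction starts with ten bonds to hydrogen, the second with seven. Above 2,500 cm-1 the first reaction has ten modes in the two separate molecules and nine at the saddle point, the second seven and seven; in both the first count equals the number of bonds to hydrogen atoms; in the first reaction one bond to hydrogen breaks, C14-H14, and one such mode is missing at the saddle point; in the second reaction none breaks and none is missing.

Of the two zero-point steps the modes above 2,500 cm-1 give -4.6 in the first reaction and +0.2 kcal/mol in the second, the lower in the first reaction; all other modes together give +3.9 in the first and +1.2 kcal/mol in the second.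

The zero-point step is the lower where a hydrogen is among the atoms whose bonds form or break, as in 67 of 100 pairs of this kind; here every pair of the kind is counted, whichever step leads, and only the two zero-point steps are compared.

In the first reaction one stretch of a bond to hydrogen, a mode above 2,500 cm-1, is there in the two separate molecules and not at the saddle point: that of the bond that breaks; its zero-point energy comes off the barrier; of the gap of 4.8 kcal/mol that the modes above 2,500 cm-1 put between the two zero-point steps, all other modes together close 2.7 kcal/mol again.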